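`OC1O[CH:1](O)[C:7]1(O)[OH:5]`

Two hydroxyl groups sit on C7, and a third hydroxyl group and a hydrogen sit on its neighbour C1, in the step drawn as `OC1O[CH:1](O)[C:7]1(O)[OH:5]>>OC(O[CH2:1]O)[C:7](O)=[O:5]`. What is called its class here: steps of two public data sets, computed anew, whose bonds form, break and change in order between the same elements and in the same pattern as this one's.

The reactant is a saturated ring of four atoms: three carbons and one oxygen. C1 and C7 are two of the ring carbons, and they are bonded to each other. The ring oxygen joins C1 to the third carbon, which bears a hydroxyl group and a hydrogen and closes the ring by its bond to C7. Each ring carbon bears a hydroxyl group. C7 carries no hydrogen: its four neighbours are two ring carbons and two hydroxyl oxygens. C1 has four different neighbours: C7, the ring oxygen, its hydroxyl oxygen and a hydrogen. One of the hydroxyl groups on C7 is the reacting one, O5 with its hydrogen H5. Nothing charged is drawn on either side, and both sides hold the same atoms, so the step is a rearrangement of one molecule.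

H5 passes from O5 to C1: the O5-H5 bond breaks and the C1-H5 bond forms. The ring bond C1-C7 breaks in the same step, and C7-O5 rises to a double bond. At the saddle point C1, C7, O5 and H5 make up a ring of four atoms. The product is an open chain. C1 now bears two hydrogens, its hydroxyl group and the former ring oxygen, and C7 is the carbon of a carboxylic acid group attached to the third carbon.

Geometries from B3LYP-D3(BJ)/def2-SVP; on them electronic energies in the gas phase, barriers from the minimum at the reactant end of the path. This step's barrier is 68.2 kcal/mol at M06-2X/def2-TZVP and 68.0 kcal/mol at ωB97M-V/def2-TZVP: it moves by -0.2 kcal/mol. Eight of ten of the 194 steps of its class computed alike show a move between -1.2 kcal/mol and 0.0 kcal/mol, with a median of -0.3 kcal/mol: this step lies inside that span. The class's median move, -0.3 kcal/mol, is small: what counts on a next step of this class computed alike is the allowance: the barrier at M06-2X/def2-TZVP with the median added came within 0.9 kcal/mol of the barrier at ωB97M-V/def2-TZVP in eight of ten or more of these steps. On this step itself 68.2 kcal/mol with the median added gives 67.9 kcal/mol, 0.1 kcal/mol from the 68.0 kcal/mol at ωB97M-V/def2-TZVP: within that allowance; taken as it is, the barrier at M06-2X/def2-TZVP misses that at ωB97M-V/def2-TZVP by 0.2 kcal/mol; this step is itself among the 194 steps counted.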